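`FC(F)C[C:8]#[CH:3].Cl[B:4](Cl)[Cl:5]>>FC(F)C/[C:8](=[CH:3]/[B:4](Cl)Cl)[Cl:5]`

`FC(F)(F)OC[C:8]#[CH:3].Cl[B:4](Cl)[Cl:5]>>FC(F)(F)OC/[C:8](=[CH:3]/[B:4](Cl)Cl)[Cl:5]`

The two reactions drawn here belong to one class: read from left to right, each is a haloboration of an alkyne, boron and the halogen adding to one side over four centres.

One group is swapped and nothing else: the difluoromethyl member carries a difluoromethyl group where the trifluoromethoxy member carries a trifluoromethoxy group. In both, that group hangs on the methylene carbon of a terminal alkyne, and this methylene is bonded to C8. The group itself stands on no reacting atom: the methylene lies between it and C8. The difluoromethyl group is attached through its carbon, which also holds two fluorines and a hydrogen. The trifluoromethoxy group is attached through its oxygen, whose other bond goes to a carbon with three fluorines. C3 is the terminal alkyne carbon and bears one hydrogen.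

The partner is the same in both: boron trichloride, with B4 bonded to three chlorines, one of them Cl5. Two bonds form, C3-B4 and C8-Cl5, and one breaks, B4-Cl5. C3-C8 is a triple bond in the alkyne and a double bond in the product. Each product is an alkenyl dichloroborane: C3 holds its hydrogen and B4 with two chlorines, C8 holds Cl5 and the methylene, and as drawn B4 and Cl5 stand cis across the double bond.

Two barriers that lie 1.0 kcal/mol or less apart count as too close to call; the zero of both barriers is the separated molecules; the numbers compared are electronic energies at B3LYP-D3(BJ)/def2-SVP; both media use one set of geometries, optimised in the gas phase.

For the difluoromethyl member the barrier in the gas phase is 9.8 kcal/mol, for the trifluoromethoxy member it is 13.9 kcal/mol: the two lie 4.1 kcal/mol apart, and the difluoromethyl member has the lower barrier.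

The difluoromethyl member comes to a barrier of 7.2 kcal/mol in a conductor-like polarizable continuum model of toluene, the trifluoromethoxy member to one of 12.4 kcal/mol; between the two lies a gap of 5.2 kcal/mol, the difluoromethyl member being the lower.

The change from the gas phase to the conductor-like model of toluene moves the difluoromethyl member's barrier by -2.6 kcal/mol and the trifluoromethoxy member's by -1.5 kcal/mol; taken as the trifluoromethoxy member's barrier less the difluoromethyl member's, the gap is +4.1 kcal/mol in the gas phase and +5.2 kcal/mol in the conductor-like model of toluene, a move of 1.1 kcal/mol.

For the 50 pairs counted in this class, which 59 reactions make up, barriers move by 1.9 kcal/mol in the median, gaps by 0.2 kcal/mol, each taken without its sign; in eight of ten pairs the gap moves by 1.0 kcal/mol at most; of the 34 pairs whose gap is called in the gas phase, the order in the conductor-like model of toluene is the same in 32, the reverse in none and too close to call in 2; this pair is among those counted.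

With a further pair of the class in view, the gap in the conductor-like model of toluene is usually found within 1.0 kcal/mol of the gap in the gas phase; a barrier by itself moves by 1.9 kcal/mol in the median, at least twice as far as a gap (0.2 kcal/mol); none of these numbers says how accurate the continuum model is.

Here the gap moves by 1.1 kcal/mol, which is beyond the allowance of 1.0 kcal/mol; the difluoromethyl member has the lower barrier in the gas phase and in the conductor-like model of toluene alike: the order holds.

How often such an estimate holds was counted on some computed cases of the class; for further cases it may hold less often.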